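`C/[N+:5]([CH2-:1])=[CH:6]\[C:7](C)=O.C[C:8]#[C:2]CC#N>>C[N:5]1[CH2:1][C:8](C)=[C:2](CC#N)[C@@H:6]1[C:7](C)=O`

`C=C/[CH:6]=[N+:5](\C)[CH2-:1].C[C:8]#[C:2]CC#N>>C=C[C@@H:6]1[N:5](C)[CH2:1][C:8](C)=[C:2]1CC#N`

The two reactions shown share their class: either one, taken from left to right as drawn, is a 1,3-dipolar cycloaddition of an azomethine ylide to an alkyne.

The acetyl member and the vinyl member differ in a single group, the one on C6: an acetyl group, bonded through its carbonyl carbon C7, in the acetyl member, and a vinyl group in the vinyl member. The left-hand side of each reaction holds two separate molecules. One is the azomethine ylide, in which N5 carries a methyl group, a double bond to C6 and a single bond to the methylene end C1, with a formal positive charge on N5 and a formal negative charge on C1. The other, the same in both members, is an alkyne whose triple bond C2-C8 has a cyanomethyl group on C2 and a methyl group on C8. The right-hand side of each reaction is one molecule, with a five-membered ring of N5, C1, C8, C2 and C6. Two bonds form, C6-C2 and C1-C8. C2-C8 is a double bond on the right-hand side, the bond between C6 and N5 is a single bond there, and the two formal charges are gone. On both sides the changed group sits on C6, an atom whose bonds change. On the right-hand side that atom is a ring carbon bonded to N5 and C2.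

A reaction energy is, for both members, the difference between the separate, relaxed molecules of the two sides, left-hand side subtracted from right-hand side; reactants and products keep their gas-phase structures, and the solvent model is applied to these in a single-point calculation; the reaction energies compared are electronic ones, from the single level B3LYP-D3(BJ)/def2-SVP; a difference of 1.0 kcal/mol or less is too close to call; above that, the lower reaction energy is the more negative or less positive one. In the gas phase the acetyl member shows a reaction energy of -72.4 kcal/mol, the vinyl member one of -79.4 kcal/mol; the vinyl member's reaction energy is the lower of the two, by 7.0 kcal/mol. The acetyl member's reaction energy in a conductor-like polarizable continuum model of toluene amounts to -70.0 kcal/mol, the vinyl member's to -76.9 kcal/mol; the two differ by 6.9 kcal/mol, with the vinyl member the lower. The vinyl member's reaction energy less the acetyl member's equals the energy of an exchange on paper, in which the vinyl member's reaction runs forwards and the acetyl member's backwards. The step from the gas phase to the conductor-like model of toluene changes the reaction energy of the acetyl member by +2.4 kcal/mol and that of the vinyl member by +2.5 kcal/mol; the difference was -7.0 kcal/mol and becomes -6.9 kcal/mol: a change of 0.1 kcal/mol. In this class, where 545 pairs of 374 reactions are counted, a pair's difference changes by a median of 0.4 kcal/mol, against 2.3 kcal/mol for a reaction energy alone, both as sizes; in eight pairs out of ten the change is 0.8 kcal/mol or less; a lower member is named in the gas phase in 468 pairs; in the conductor-like model of toluene that member stays lower in 462, gives way in none, and the call is too close in 6; this pair is part of that count. Looking ahead to the next pair of this class, take the difference in the conductor-like model of toluene to be its value in the gas phase: within 0.8 kcal/mol of that value eight times out of ten; of the 468 ranked pairs the ranking survives in 462; single reaction energies are shifted at least twice as much, 2.3 kcal/mol against 0.4 kcal/mol in the median; the 0.8 kcal/mol reflects how the differences scatter, not how accurate the continuum model is. For this pair the rule is off by 0.1 kcal/mol, a miss within the 0.8 kcal/mol that covers eight pairs in ten; the vinyl member stays the lower member, in the gas phase and in the conductor-like model of toluene.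

How often such an estimate holds was counted on some computed cases of the class; for further cases it may hold less often.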